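Where on its path does the saddle point of this reaction lie, and does the step stand with the others of its class: `COCc1cccc(-[c:7]2[n:9][s:6][c:3](=O)[o:4]2)c1>>COCc1cccc([C:7]#[N+:9][S-:6])c1.O=[C:3]=[O:4]`?

Begin with the bonds. Two bonds have to break, C7-O4 and S6-C3, and the step forms no bond between atoms that start apart. The bonds C7-N9 and C3-O4 stay in place and change their order. As drawn, from left to right, this step is a loss of carbon dioxide from a 1,3,4-oxathiazol-2-one to a nitrile sulfide.

Now take the structures one at a time, patiently, with the labels in hand. The reactant is `COCc1cccc(-[c:7]2[n:9][s:6][c:3](=O)[o:4]2)c1`. Its heterocycle is a five-membered ring, and a benzene ring is attached to it by a single bond. Read round the heterocycle from the carbon that carries the benzene ring: C7 is bonded to N9, N9 to S6, S6 to C3, C3 to O4, and O4 closes the ring at C7.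

Next, see what each reacting atom bears. C7 carries the aryl group. On that benzene ring a methoxymethyl group sits meta to the point of attachment, away from the reacting atoms. N9 and S6 carry no substituent at all. C3 carries a carbonyl oxygen outside the ring, an atom without a label in the scheme, and it stays bonded to C3 from one end of the step to the other.

Now cut the ring at the two breaking bonds. The cuts at C7-O4 and S6-C3 part the ring into two fragments, so one molecule goes in and two come out. One fragment holds C7, N9 and S6, along with the aryl group. It is `COCc1cccc([C:7]#[N+:9][S-:6])c1`, where C7-N9 is drawn as a triple bond, N9 bears a formal positive charge and S6 a formal negative charge at the end of the chain. The other fragment holds C3, O4 and the carbonyl oxygen. It is `O=[C:3]=[O:4]`, where C3-O4 rises to a double bond. The methoxymethyl group and the benzene ring pass into the nitrile sulfide as drawn, with their own bonds untouched.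

That is the whole change in the structures, and the path from the reactant to this pair of products can now be read.

At B3LYP-D3(BJ)/def2-SVP in the gas phase: electronic energies, counted from the minimum at the reactant end of the path; a bond's progress is the share made of its change in Wiberg bond order between the path's two ends. 33.6 kcal/mol is the barrier, +8.4 kcal/mol the reaction energy. At the saddle point C7-O4 measures 2.05 Å (bond order 0.27) and S6-C3 measures 2.19 Å (bond order 0.53). There the two breaking bonds have come 62% of their way on the mean; in its class, 44 steps computed alike, the median is 62% and eight of ten lie between 61% and 63%: this step lies at that median. Of these steps the half with a reaction energy of +8.6 kcal/mol or under has its saddle points at a median of 62%, the other half at 62%: within a point of each other: in this class the two halves do not part; this step is of the less uphill half. Three classes, computed alike and ordered by their median reaction energies, each with that median and, behind it, the median of how far the bonds have come at its saddle points: 233 steps of the kind a 1,3-dipolar cycloaddition of a diazo compound to an alkyne: -44.0 kcal/mol, 27%; 614 steps of the kind a hetero-Diels-Alder reaction of a diene with a heterodienophile: -15.4 kcal/mol, 43%; this step's own class, 44 steps: +8.6 kcal/mol, 62%. Over the steps of this step's class the bond in C7-O4's place is the further along at the saddle point in 100 of every 100, the one in S6-C3's place in 0; in 0 the two are level or no call can be made; in this step C7-O4 is the further along. A next step of this step's class has one point to allow for around the class's median: eight of ten or more of its steps keep within that. This step's barrier is better taken from ωB97M-V/def2-TZVP, which on the same geometries gives 41.2 kcal/mol. ωB97M-V/def2-TZVP also gives this step a reaction energy of +17.3 kcal/mol, though it may overshoot there. At ωB97M-V/def2-TZVP the median reaction energy for this step's class would be about +18 kcal/mol in place of +8.6 kcal/mol.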